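The reactant `COC(=O)O[C:8]1=[C:1](C(=O)OC)[C@H:9]2CC[C@@H:3]1[C:7]2=[O:4]` is a bridged ketone. Its carbonyl carbon C7, double-bonded to O4, stands as a one-atom bridge between the two bridgehead carbons C3 and C9, each of which carries one hydrogen. C3 is bonded to C8, and C8 bears the oxygen of a methyl carbonate group. C9 is bonded to C1, and C1 bears a methyl ester group. C8 and C1 are joined by a double bond, which links the two bridgeheads on one side, and an unsubstituted two-carbon chain links them on the other. Each bridgehead thus sits next to a substituted alkene carbon, and the two substituents differ: an oxygen on the side of C3, the ester carbon on the side of C9.

The step as drawn is `COC(=O)O[C:8]1=[C:1](C(=O)OC)[C@H:9]2CC[C@@H:3]1[C:7]2=[O:4]>>COC(=O)O[C:8]1=[CH:3]CC[CH:9]=[C:1]1C(=O)OC.[C-:7]#[O+:4]`. As drawn, from left to right, this step is a cheletropic loss of carbon monoxide from a cyclic ketone to a diene. Two bonds break, C9-C7 and C3-C7, and C7 leaves with O4 as carbon monoxide. C9-C1 rises to a double bond, C8-C3 rises to a double bond, and C1-C8 drops to a single bond. C7-O4 is drawn as a triple bond in the small molecule. The carbon ring of the diene `COC(=O)OC1=CCCC=C1C(=O)OC` has six members. Both groups of the reactant stay on this ring, the ester on one double bond and the carbonate on the other.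

From the structures alone one would expect a single event. The forecaster pictured both bridge bonds lengthening in one motion. The former bridgehead carbons would flatten, and their developing p orbitals would join the double bond between C8 and C1 to build the diene. The forecaster judged that a conjugated diene and a very stable small molecule would make the step accessible with moderate heating, and it expected a barrier height in keeping with that. The forecaster reasoned that loosening C9-C7 would spread positive character over C9, C1 and C8. That array would end on C8, and the carbonate oxygen there should donate into it. Loosening C3-C7 would give an array of C3, C8 and C1 with that oxygen on the central carbon, where it should help less, and the ester on the terminus should withdraw. The forecaster concluded that C9-C7 would run ahead of C3-C7. C3-C7 should follow within the same motion, with no distinct second phase expected. The forecaster assumed that the change would build up progressively, so that the transition state should sit around the middle of the path.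

Now to the path itself. The level is B3LYP-D3(BJ)/def2-SVP in the gas phase and the energies are given in electronic energy, unless something else is named; a barrier is counted from the minimum at the reactant end of the path. By bond order is meant the Wiberg bond order in the IAO basis. The two bonds to C7 are the ones to look at: at 49% of the stretch of the path in which the bonds change the electronic energy at B3LYP-D3(BJ)/def2-SVP in the gas phase is 32.2 kcal/mol above the minimum at the reactant end of the path, with C9-C7 at 1.89 Å (bond order 0.57), C3-C7 at 2.27 Å (0.34).

Where does the transition state lie? The transition state lies at 55% of the stretch of the path in which the bonds change. On its position, the blind forecast that the transition state would be central holds: judged by how far the bond changes have come, the transition state is central. How high does that point stand? The calculation gives a barrier of 32.8 kcal/mol in electronic energy above the minimum at the reactant end of the path at B3LYP-D3(BJ)/def2-SVP in the gas phase. Beside it stands a barrier of 35.9 kcal/mol in electronic energy above the minimum at the reactant end of the path at ωB97M-V/def2-TZVP//B3LYP-D3(BJ)/def2-SVP in the gas phase. The blind forecast of 30.0 kcal/mol for the barrier in electronic energy above the minimum at the reactant end of the path at B3LYP-D3(BJ)/def2-SVP in the gas phase lies 2.8 kcal/mol under the calculated value.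

Do the two bridge bonds change together or one after the other? C9-C7 is half changed at 56% of the stretch of the path in which the bonds change, and C3-C7 is half changed at 39% of that stretch. At the transition state, C9-C7 is less advanced than C3-C7. As for the sequence, the blind forecast that C9-C7 would change before C3-C7 along the path has the numbers leaning against it: they put C3-C7 ahead, though not by enough on every measure for a firm call. Regarding the form of the whole path, the forecast that the path would run in one stage holds: the path runs in one stage.

What is left of the same two bridge bonds further on? At 76% of the stretch of the path in which the bonds change the electronic energy at B3LYP-D3(BJ)/def2-SVP in the gas phase is 27.2 kcal/mol above the minimum at the reactant end of the path, with C9-C7 at 2.25 Å (bond order 0.19), C3-C7 at 2.51 Å (0.12). At 76% of that stretch the path is not yet at its end: the energy there lies 20.2 kcal/mol above the minimum at the product end of the path. The step has a reaction energy in electronic energy between the minima at the two ends of the path at B3LYP-D3(BJ)/def2-SVP in the gas phase that comes to 7.0 kcal/mol.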